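The case to be worked is the addition `N[O:8][C:6](N)=O.C[C:5](C)=[CH2:7]>>C[C:5](C)([O:8]N)[CH2:7][C:6](N)=O`, in which a carbamate-type molecule and an alkene give one product molecule. How high is the barrier, counted in the convention given next, and where between the two sides does the transition state stand? Bond orders (Wiberg, IAO basis) and IAO charges are ours, at B3LYP-D3(BJ)/def2-SVP on the geometries of the RGD1 data set. The saddle point and the energies are that set's own: electronic energies at B3LYP-D3/TZVP in the gas phase, each side as the set optimised it, each molecule on its own. The set assigned the saddle point to this reaction with a trained classifier, and it reports no path followed from it at a DFT level.

The solution begins with the drawn structures. In the reactant `N[O:8][C:6](N)=O`, O8 bears an amino group and is bonded to the carbonyl carbon C6, which carries an amino group of its own. In `C[C:5](C)=[CH2:7]`, C5 bears two methyl groups and is doubly bonded to the methylene carbon C7. In the product `C[C:5](C)([O:8]N)[CH2:7][C:6](N)=O`, C7 is bonded to C6 and C5 to O8, while C6 and O8 are apart. So C7-C6 forms, C5-O8 forms, C6-O8 breaks, and C5-C7 drops to a single bond. The four reacting atoms make a ring of four atoms at the transition state.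

What does that ring look like? The optimised saddle point has C7-C6 at 1.87 Å and C5-O8 at 2.05 Å and C6-O8 at 1.63 Å at the transition state. How far has each of the three bonds changed there? In terms of bond order, C7-C6 has made 55% of its change in bond order, and C5-O8 has made 30% of its change in bond order. For the breaking bond, C6-O8 has made 40% of its change in bond order. Which of the two new bonds has come further? Here at the transition state, C7-C6 is further along than C5-O8. What do these shares say about the position of the saddle point? Taken over the set, on average the three forming and breaking bonds stand at 41% of their change in bond order at the transition state, and this is a central transition state.

How high is the climb? The calculation gives a barrier above the separate reactants that comes to 46.1 kcal/mol. What lies on the product side? The addition comes with a reaction energy of -11.3 kcal/mol. The back reaction then faces a reverse barrier above the product that comes to 57.4 kcal/mol.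

In short: a barrier of 46.1 kcal/mol above the separate reactants at B3LYP-D3/TZVP; a central transition state.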